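`Br/[CH:6]=[CH:8]/[CH:4]=[CH2:7].O=C(C(F)(F)F)[CH:1]=[CH2:5]`

Look at the reacting atoms in these six reactions and ask what sits on each of them. One partner stays the same throughout: `[CH2:5]=[CH:1]C(=O)C(F)(F)F`, a vinyl group joined to a ketone. Its C1 carries the carbonyl carbon of the trifluoroacetyl group, and its C5 is a bare methylene end. The other partner is a four-carbon chain with double bonds between C6 and C8 and between C4 and C7. C7 is a methylene end as well, and C6 holds the group that varies. Take the bromo member, written out with its labels: `Br/[CH:6]=[CH:8]/[CH:4]=[CH2:7].O=C(C(F)(F)F)[CH:1]=[CH2:5]>>O=C(C(F)(F)F)[C@@H:1]1[C@H:6](Br)[CH:8]=[CH:4][CH2:7][CH2:5]1`.

What happens to these atoms? Two bonds form, C7-C5 and C6-C1, and a six-membered ring closes. C4-C8 rises to a double bond, C7-C4 drops to a single bond, C8-C6 drops to a single bond, and C5-C1 drops to a single bond. In every member the reacting atoms form a ring of six atoms at the transition state.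

So what differs? Just the group on C6. Read the six partners in turn: the bromo member has `[CH2:7]=[CH:4]/[CH:8]=[CH:6]/Br`, the cyano member `[CH2:7]=[CH:4]/[CH:8]=[CH:6]/C#N`, the chloro member `[CH2:7]=[CH:4]/[CH:8]=[CH:6]/Cl`, the methyl member `[CH2:7]=[CH:4]/[CH:8]=[CH:6]/C`, the fluoro member `[CH2:7]=[CH:4]/[CH:8]=[CH:6]/F` and the nitro member `[CH2:7]=[CH:4]/[CH:8]=[CH:6]/[N+](=O)[O-]`. Sort them by the atom bonded to C6. Bromo, chloro and fluoro put a halogen atom there, cyano and methyl put a carbon there, and nitro puts a nitrogen there. That atom stands right beside a reacting carbon: C6 is one end of the new bond C6-C1, and the other end, C1, bears the trifluoroacetyl group.

What would you predict from these drawings alone? The forecaster reasoned that electrons would flow from the diene into the ketone partner. The forecaster argued that a richer diene would ease the reaction and that a drained diene would hinder it. The forecaster judged that methyl would give the lowest barrier as a small pure donor. The halogens should come next, since they would both donate and withdraw. The forecaster expected bromo just below chloro, with fluoro above both as the halogen that should withdraw most and donate least, but that last premise is mistaken: fluorine is the strongest π donor of the three. Cyano should come above the halogens because it would drain the diene. The forecaster expected that nitro would be highest of all as the strongest acceptor and a large group at the forming bond.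

Now for the calculation. One convention: barriers are counted from the separated molecules; unless something else is named they are given in electronic energy, in the gas phase, at ωB97M-V/def2-TZVP//B3LYP-D3(BJ)/def2-SVP. How high are the six barriers? The blind forecast that the barriers would rise in the order the methyl member, the bromo member, the chloro member, the fluoro member, the cyano member and the nitro member holds as far as the calculation tells them apart: in rising order of the barrier in electronic energy above the separated molecules at ωB97M-V/def2-TZVP//B3LYP-D3(BJ)/def2-SVP in the gas phase: the methyl member, 10.8 kcal/mol; the fluoro member, 12.3 kcal/mol, and the chloro member, 12.7 kcal/mol, and the bromo member, 12.9 kcal/mol, about the same; the cyano member, 14.4 kcal/mol, and the nitro member, 14.4 kcal/mol, about the same. Across the six, the calculation finds a range of 3.6 kcal/mol between the lowest and the highest value of the barrier in electronic energy above the separated molecules at ωB97M-V/def2-TZVP//B3LYP-D3(BJ)/def2-SVP in the gas phase in the series. Beside it stands a range of 3.8 kcal/mol between the lowest and the highest value of the barrier in electronic energy above the separated molecules at B3LYP-D3(BJ)/def2-SVP in the gas phase in the series.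

Next, the transition states themselves. A word on the vocabulary: bond orders are Wiberg bond orders in the IAO basis and charges are IAO charges, at B3LYP-D3(BJ)/def2-SVP. Begin with the carbon that carries the group. At C6 the calculation finds a charge of -0.19 e on C6 at the transition state of the bromo member, a charge of -0.17 e on C6 at the transition state of the cyano member and a charge of -0.13 e on C6 at the transition state of the chloro member. Then come a charge of -0.08 e on C6 at the transition state of the methyl member, a charge of 0.18 e on C6 at the transition state of the fluoro member and a charge of -0.10 e on C6 at the transition state of the nitro member. Does the charge on C6 at the transition state go along with the barrier? Among the six members, in six of the nine pairs that differ in both, the lower barrier in electronic energy above the separated molecules at ωB97M-V/def2-TZVP//B3LYP-D3(BJ)/def2-SVP in the gas phase goes with the more positive charge on C6 at the transition state, in the other three with the more negative: the two do not go one way together; in two further pairs the barrier differs though that charge does not.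

Now the two new bonds. At the transition state of the methyl member, C7-C5 is further along than C6-C1. In numbers, C6-C1 at the transition state of the methyl member, 2.83 Å, is longer than C7-C5, 2.01 Å. Turn to the nitro member: C6-C1 at the transition state of the nitro member, 2.64 Å, is longer than C7-C5, 2.01 Å. The transition state is early in all six members. What about C6-C1 across all six? In rising order of the length of C6-C1 at the transition state: the nitro member, 2.64 Å; the fluoro member, 2.74 Å; the cyano member, 2.80 Å, and the chloro member, 2.81 Å, and the bromo member, 2.83 Å, and the methyl member, 2.83 Å, about the same. Does the C6-C1 distance at the transition state go along with the barrier? Among the six members, in five of the six pairs that differ in both, the lower barrier in electronic energy above the separated molecules at ωB97M-V/def2-TZVP//B3LYP-D3(BJ)/def2-SVP in the gas phase goes with the longer C6-C1 distance at the transition state, in the other one with the shorter; in five further pairs the barrier differs though that distance does not.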